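Which groups sit on or next to the reacting atoms? The drawing of the acetoxymethyl member tells us: `CO[C:4](=O)[C@:8]1(C)[CH:3]=[CH:2][CH:9]=[C:7]1COC(C)=O>>CO[C:4](=O)[C@H:3]1[C:8](C)=[C:7](COC(C)=O)[CH:9]=[CH:2]1`. The ester carbon C4 sits on C8, a ring carbon that also bears a methyl group. C8 has two ring neighbours, C3 and C7. As drawn, C4-C8 breaks and C4-C3 forms, so the ester group moves to the next ring carbon. C8-C7 and C2-C9 rise to double bonds, while C3-C2 and C9-C7 drop to single bonds. The methoxy member, `CO[C:4](=O)[C@:8]1(C)[CH:3]=[CH:2][CH:9]=[C:7]1OC`, carries its methoxy group on C7, the atom that holds the acetoxymethyl group in the other member. The one change therefore stands next to C8, on an atom that neither gains nor gives up a bond to C4.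

What might that change do to the barrier? The forecaster reasoned that the methoxy group would stabilise the reactant by conjugation with the ring diene. It reasoned that this gain would fade at the transition state, and that the methoxy barrier would go up. The forecaster thought of the acetoxymethyl group as an alkyl substituent. It expected the flattening of C8 to ease that group's contact with the methyl and the ester, and that should lower the barrier of this member. The forecaster concluded that both effects would point the same way. It expected the acetoxymethyl member to have the lower barrier, and it guessed a figure for the gap.

The level is ωB97M-V/def2-TZVP//B3LYP-D3(BJ)/def2-SVP in the gas phase, the energies are given in electronic energy and a barrier is counted from the reactant at its lowest located minimum, unless something else is named. On the direction of the difference, the blind forecast that the acetoxymethyl member would have the lower barrier holds: the barrier in electronic energy above the reactant at its lowest located minimum at ωB97M-V/def2-TZVP//B3LYP-D3(BJ)/def2-SVP in the gas phase for the methoxy member, 33.0 kcal/mol, is higher than that for the acetoxymethyl member, 29.1 kcal/mol. The blind forecast of 1.5 kcal/mol for the gap by which the acetoxymethyl member would lie below the other, both barriers taken in electronic energy above the reactant at its lowest located minimum at ωB97M-V/def2-TZVP//B3LYP-D3(BJ)/def2-SVP in the gas phase, came out 2.4 kcal/mol too small. How large is the effect of the swap? In the calculation, the barrier in electronic energy above the reactant at its lowest located minimum at ωB97M-V/def2-TZVP//B3LYP-D3(BJ)/def2-SVP in the gas phase of the acetoxymethyl member lies 3.9 kcal/mol below that of the methoxy member.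

A sceptic next wants to see the transition states themselves. The varied group stands beside C8. The bond to ask about next is C4-C8. How long is it at the saddle point? The optimised structures answer: C4-C8 at the transition state of the methoxy member, 1.83 Å, is shorter than that bond at the transition state of the acetoxymethyl member, 1.89 Å. Length alone leaves open how much of the bond has gone, and for that a measure is needed: by bond order is meant the Wiberg bond order in the IAO basis, at B3LYP-D3(BJ)/def2-SVP. On that measure, the share of its change in bond order that C4-C8 has made at the transition state of the methoxy member, 49%, and that at the transition state of the acetoxymethyl member, 54%, are about the same.

Then comes C4-C3, the bond that forms. Its distance is the next thing to check: C4-C3 at the transition state of the acetoxymethyl member, 1.90 Å, is longer than that bond at the transition state of the methoxy member, 1.80 Å. What of its bond order? Here the share of its change in bond order that C4-C3 has made at the transition state of the acetoxymethyl member, 45%, is smaller than that at the transition state of the methoxy member, 52%.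

How do the two bonds stand to each other inside one member? C4-C3 at the transition state of the methoxy member, 1.80 Å, and C4-C8, 1.83 Å, are about the same, and C4-C3 and C4-C8 are about equally far along at the transition state of the methoxy member. In the other member, C4-C3 at the transition state of the acetoxymethyl member, 1.90 Å, and C4-C8, 1.89 Å, are about the same. Where on the path do these saddle points lie? Computed by the same measure, the transition state is central in both members.

Where does the step end? The reaction energy in electronic energy between the reactant and the product, each at its lowest located minimum at ωB97M-V/def2-TZVP//B3LYP-D3(BJ)/def2-SVP in the gas phase for the acetoxymethyl member, -0.9 kcal/mol, is lower than that for the methoxy member, 0.9 kcal/mol.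

Does the C4-C3 distance at the transition state go along with the barrier in this pair?

In this pair the lower barrier in electronic energy above the reactant at its lowest located minimum at ωB97M-V/def2-TZVP//B3LYP-D3(BJ)/def2-SVP in the gas phase goes with the longer C4-C3 distance at the transition state.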